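The bonds to make and break, by atom label, stand in `CC/[C:6](=[N:9]\C)[C:3](C)=[N+:1]=[N-:7]>>CC[c:6]1[n:9](C)[n:7][n:1][c:3]1C`: N9-N7 is new, and no pair of atoms bonded on the left is parted on the right. As drawn, from left to right, this step is a ring closure of an alpha-diazoimine to a 1,2,3-triazole. The reactant is an open chain in which C3 and C6 are joined by a single bond. C3 carries a methyl group and is doubly bonded to N1, which bears a formal positive charge and is doubly bonded to the terminal N7, with a formal negative charge. C6 carries an ethyl group and is doubly bonded to N9, and N9 carries a methyl group. The product is a five-membered ring of C3, C6, N9, N7 and N1, with three adjacent nitrogens and two carbons. The new bond N9-N7 closes it, joining the imine nitrogen to the terminal nitrogen of the diazo group. In a drawing of the ring with localised bonds, C6-C3 rises to a double bond, and N9-C6 and C3-N1 drop to single bonds. The formal charges on N1 and N7 are gone in the product. The geometries come from B3LYP-D3(BJ)/def2-SVP and stay the same at both levels; the comparison is of electronic energies in the gas phase; each reaction energy is taken between the reactant and the product, each at its lowest located minimum. This step's reaction energy is -28.1 kcal/mol at M06-2X/def2-TZVP and -31.0 kcal/mol at ωB97M-V/def2-TZVP, a shift of -2.9 kcal/mol. Within the class, over 92 counted steps, the same change of level shifts the reaction energy by -2.4 kcal/mol in the median, by -2.9 kcal/mol to -1.8 kcal/mol in eight of ten; among those counted, this step lies at the lower end of that span. For a further step in this class, the class's rule gives that step's reaction energy at ωB97M-V/def2-TZVP as the one at M06-2X/def2-TZVP less 2.4 kcal/mol, give or take 0.6 kcal/mol, that span's farthest reach from its median; it is the shift's spread that the margin measures: how near either level comes to the true value is another matter. Worked on this step, -28.1 kcal/mol less 2.4 kcal/mol makes -30.5 kcal/mol, where ωB97M-V/def2-TZVP gives -31.0 kcal/mol, a gap of 0.5 kcal/mol, inside the margin.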